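`O=[N+]([O-])c1cccc([C:5]2=[C:3](Cl)[CH2:8][C:4](=[O:6])[CH2:2]2)c1`

You have two bonds to break here, C8-C4 and C2-C4, and none to make between atoms that were apart: `O=[N+]([O-])c1cccc([C:5]2=[C:3](Cl)[CH2:8][C:4](=[O:6])[CH2:2]2)c1>>[O+:6]#[C-:4].O=[N+]([O-])c1cccc([C:5]([C:3](Cl)=[CH2:8])=[CH2:2])c1`. Read the left side with me. The reactant carries a five-membered ring with a carbonyl group, and the chlorine and the nitrophenyl group stand on the ring's double bond. C4 carries O6 and is joined to the two methylene carbons, C8 and C2. C3 holds the chlorine, and C5 holds the nitrophenyl group. Now the right side. C4 and O6 have left as carbon monoxide. C8-C3 rises to a double bond, C5-C2 rises to a double bond, C4-O6 rises to a triple bond, and C3-C5 drops to a single bond. The step drawn here, read from left to right, is a cheletropic loss of carbon monoxide from a cyclic ketone to a diene.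

How high is the barrier? And when somebody quotes that height, which number do you hear: what kind of energy, counted from which point?

Fix the convention now: the level is ωB97M-V/def2-TZVP//B3LYP-D3(BJ)/def2-SVP in the gas phase and the energies are given in electronic energy, unless something else is named; a barrier is counted from the reactant at its lowest located minimum. On that footing, the step has a 56.9 kcal/mol barrier in electronic energy above the reactant at its lowest located minimum at ωB97M-V/def2-TZVP//B3LYP-D3(BJ)/def2-SVP in the gas phase. Take zero-point energy next, and you find a 54.1 kcal/mol barrier in electronic energy with zero-point energy above the reactant at its lowest located minimum at ωB97M-V/def2-TZVP//B3LYP-D3(BJ)/def2-SVP in the gas phase. What about enthalpy? Here the step shows a 54.5 kcal/mol barrier in enthalpy above the reactant at its lowest located minimum at ωB97M-V/def2-TZVP//B3LYP-D3(BJ)/def2-SVP in the gas phase. And free energy? You arrive at a 53.9 kcal/mol barrier in free energy (harmonic, 1 atm) above the reactant at its lowest located minimum at ωB97M-V/def2-TZVP//B3LYP-D3(BJ)/def2-SVP in the gas phase. Look at that step of the ladder by itself: going from electronic energy to free energy (harmonic, 1 atm) at B3LYP-D3(BJ)/def2-SVP in the gas phase lowers the barrier, counted from the reactant at its lowest located minimum, by 3.0 kcal/mol.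

Then come the soft vibrations. The treatment of low modes after Grimme gives each vibration an entropy between that of a harmonic oscillator and that of a free rotor, the softer the vibration the closer to the rotor, while zero-point energy and enthalpy stay harmonic. Treated that way, the step has a 54.0 kcal/mol barrier in free energy (low modes after Grimme, 1 atm) above the reactant at its lowest located minimum at ωB97M-V/def2-TZVP//B3LYP-D3(BJ)/def2-SVP in the gas phase. The standard state is the last thing to change on this ladder. The harmonic treatment now shows a 53.9 kcal/mol barrier in free energy (harmonic, 1 M) above the reactant at its lowest located minimum at ωB97M-V/def2-TZVP//B3LYP-D3(BJ)/def2-SVP in the gas phase. The treatment after Grimme shows a 54.0 kcal/mol barrier in free energy (low modes after Grimme, 1 M) above the reactant at its lowest located minimum at ωB97M-V/def2-TZVP//B3LYP-D3(BJ)/def2-SVP in the gas phase.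

From where do you count? This step starts from one molecule, so you have no complex of two partners to weigh against separated molecules. The minimum at the reactant end of the path is a starting point of its own. Counted from it, the step has a 56.9 kcal/mol barrier in electronic energy above the minimum at the reactant end of the path at ωB97M-V/def2-TZVP//B3LYP-D3(BJ)/def2-SVP in the gas phase.

Where does the step lead? The step shows a 24.1 kcal/mol reaction energy in electronic energy between the minima at the two ends of the path at ωB97M-V/def2-TZVP//B3LYP-D3(BJ)/def2-SVP in the gas phase. The path has a 29.5 kcal/mol reaction energy in electronic energy between the minima at the two ends of the path at B3LYP-D3(BJ)/def2-SVP in the gas phase.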